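What sits on the reacting atoms? The structures answer that before any calculation: `N#Cc1ccc([C:4](=[O:9])[CH2:5][SiH3:3])cc1>>N#Cc1ccc([C:4]([O:9][SiH3:3])=[CH2:5])cc1`. On the left, C5 is a methylene carbon that carries the silyl group with Si3, and it stands next to the carbonyl carbon C4. C4 bears O9 and a benzene ring, and a cyano group sits para to C4 on that ring.

As drawn, from left to right, this step is a 1,3-shift of a silyl group from carbon to oxygen.

As drawn, Si3-O9 forms and Si3-C5 breaks. In the same step C5-C4 rises to a double bond and C4-O9 drops to a single bond.

What could one ask of the structures alone? The forecaster reasoned that silicon would tolerate an expanded coordination well. The carbonyl oxygen should be a good nucleophile toward silicon. Negative character developing at C5 should be stabilized by the adjacent carbonyl and through the ring by the cyano group. The cyano group was thought to lower the barrier somewhat. For the energy of the whole shift, the forecaster reasoned that the new silicon-oxygen bond would be considerably stronger than the silicon-carbon bond lost. It expected the swap of a carbon-oxygen double bond for a carbon-carbon double bond to cost part of that gain. Conjugation of the new double bond with the ring should partly make up for the lost conjugation of ring and carbonyl. The forecaster concluded that the shift would be downhill.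

Before any figure means anything, one has to know how it is counted. The setting, unless another is named: electronic energy, ωB97M-V/def2-TZVP//B3LYP-D3(BJ)/def2-SVP, the gas phase, with a barrier measured from the reactant at its lowest located minimum.

How high is the saddle point, then? The calculation finds a barrier of 27.5 kcal/mol in electronic energy above the reactant at its lowest located minimum at ωB97M-V/def2-TZVP//B3LYP-D3(BJ)/def2-SVP in the gas phase. The blind forecast of 30.0 kcal/mol for the barrier in electronic energy above the reactant at its lowest located minimum at ωB97M-V/def2-TZVP//B3LYP-D3(BJ)/def2-SVP in the gas phase lies 2.5 kcal/mol over the calculated value.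

How far does that figure depend on the method? On the geometries optimised at B3LYP-D3(BJ)/def2-SVP, the saddle point's and those of the minima on both sides, the barrier in electronic energy above the reactant at its lowest located minimum in the gas phase comes to 31.0 kcal/mol at B3LYP-D3(BJ)/def2-SVP, 33.6 kcal/mol at ωB97X-D/6-311+G(d,p), 32.6 kcal/mol at ωB97X-D/def2-SVP and 27.5 kcal/mol at ωB97M-V/def2-TZVP. A sceptic also wants each change measured from the level of the geometry itself. In electronic energy in the gas phase, the change from B3LYP-D3(BJ)/def2-SVP to ωB97X-D/6-311+G(d,p)//B3LYP-D3(BJ)/def2-SVP raises the barrier, counted from the reactant at its lowest located minimum, by 2.6 kcal/mol. In electronic energy in the gas phase, the change from B3LYP-D3(BJ)/def2-SVP to ωB97X-D/def2-SVP//B3LYP-D3(BJ)/def2-SVP raises the barrier, counted from the reactant at its lowest located minimum, by 1.6 kcal/mol.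

Where does the step lead? The path ends with a reaction energy of -8.3 kcal/mol in electronic energy between the minima at the two ends of the path at ωB97M-V/def2-TZVP//B3LYP-D3(BJ)/def2-SVP in the gas phase. The geometry's level returns a reaction energy of -5.8 kcal/mol in electronic energy between the minima at the two ends of the path at B3LYP-D3(BJ)/def2-SVP in the gas phase. The calculation also holds a reaction energy of -7.7 kcal/mol in electronic energy between the reactant and the product, each at its lowest located minimum at ωB97M-V/def2-TZVP//B3LYP-D3(BJ)/def2-SVP in the gas phase. The blind forecast of -14.0 kcal/mol for the reaction energy in electronic energy between the reactant and the product, each at its lowest located minimum at ωB97M-V/def2-TZVP//B3LYP-D3(BJ)/def2-SVP in the gas phase lies 6.3 kcal/mol under the calculated value.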